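The problem as it is set: the hydroperoxide `C=C(CCC(=O)O)OO` rearranges within one molecule to `C#CCCC(O)(O)OO`, written with labels as `O[O:1][C:4](CC[C:7](O)=[O:6])=[CH2:5]>>O[O:1][C:7](O)(CC[C:4]#[CH:5])[OH:6]`. How high is the barrier, and which of the two forming bonds, C7-O1 or O6-H5, is further along at the transition state? For the convention of the answer, the level is B3LYP-D3/TZVP in the gas phase and the energies are given in electronic energy, unless something else is named; a barrier is counted from the reactant as the data set optimised it on its own. The energies are the RGD1 data set's own, at B3LYP-D3/TZVP; the set assigned the saddle point to this reaction with a trained classifier and reports no path followed from it at a DFT level; bond orders and charges are ours, at B3LYP-D3(BJ)/def2-SVP on the data set's geometries.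

What has to be known before anything else? Which bonds change, and that can be read off the drawn structures. The hydroperoxy oxygen O1 is bonded to the vinylic carbon C4 in the reactant and to the former carboxyl carbon C7 in the product: C4-O1 breaks and C7-O1 forms. The hydrogen H5 stands on the terminal carbon C5 in the reactant and on O6 in the product: C5-H5 breaks and O6-H5 forms. C7-O6 drops to a single bond, and C4-C5 rises to a triple bond. The reacting atoms O1, C4, C5, H5, O6 and C7 form a ring of six atoms at the saddle point, and the product side is one molecule.

What would one say about the cost with the structures alone? The forecaster reasoned that taking a vinylic hydrogen away while an alkyne is made should be costly in itself. It reasoned that the acid carbonyl should be a reluctant acceptor for a weak peroxy nucleophile, and that the product should lack the stabilisation of a carboxylic acid. The forecaster concluded that the barrier should stand above usual pericyclic values.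

How high is it, then? The calculation gives a barrier of 92.6 kcal/mol in electronic energy at B3LYP-D3/TZVP in the gas phase (above the reactant as the data set optimised it on its own). On the height of the barrier: the blind forecast of 62.0 kcal/mol for the barrier in electronic energy at B3LYP-D3/TZVP in the gas phase (above the reactant as the data set optimised it on its own) came out 30.6 kcal/mol too low. Where does the product lie? The calculation gives a reaction energy of 34.3 kcal/mol in electronic energy at B3LYP-D3/TZVP in the gas phase (between the molecules of the two sides, each as the data set optimised it on its own). For the way back it gives a reverse barrier of 58.3 kcal/mol in electronic energy at B3LYP-D3/TZVP in the gas phase (above the product as the data set optimised it on its own).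

What does the saddle point look like? The forecaster expected C4-O1 to be stretched but still partly held, since it thought that C7 would be capturing the leaving oxygen. The forecaster pictured H5 as shared about evenly between C5 and O6. The calculated geometry has lengths of 1.60 Å for C7-O1 and 1.67 Å for O6-H5 and 1.18 Å for C5-H5 and 2.29 Å for C4-O1 at the transition state. On the breaking carbon-oxygen bond: the forecast of 1.98 Å for C4-O1 came out 0.31 Å too short. On the new bond to hydrogen: the forecast of 1.35 Å for O6-H5 came out 0.32 Å too short.

Lengths of unlike bonds are hard to set against each other, so what measure decides the second question? A common scale is needed: by bond order is meant the Wiberg bond order in the IAO basis, by charge the IAO charge, at B3LYP-D3(BJ)/def2-SVP on the data set's geometries. On the two forming bonds: the bond order of O6-H5 at the transition state, 0.18, is smaller than that of C7-O1, 0.65. As shares of each bond's own change: C7-O1 has made 72% of its change in bond order at the transition state, and O6-H5 has made 22% of its change in bond order. What of the two breaking bonds? Here C4-O1 has made 78% of its change in bond order, and C5-H5 has made 32% of its change in bond order. Does the oxygen shift also stand apart from the hydrogen shift when a breaking bond is set against a forming one? The calculation says that C4-O1 is further along than O6-H5 at the transition state, and that at the transition state, C5-H5 is less advanced than C7-O1. Where does the hydrogen's charge stand between its two partners? The calculation puts 0.25 e on H5 at the transition state, with -0.31 e on C5 and -0.63 e on O6.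

Answer: a barrier of 92.6 kcal/mol in electronic energy at B3LYP-D3/TZVP in the gas phase (above the reactant as the data set optimised it on its own); C7-O1 further along than O6-H5 at the transition state.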